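`CC(=O)Oc1ccccc1-[n:5]1[n:2][n:7][c:1](C)[n:6]1`

A: A benzene ring on N5 and a methyl group on C1: these are the groups on the reacting atoms in `CC(=O)Oc1ccccc1-[n:5]1[n:2][n:7][c:1](C)[n:6]1>>CC(=O)Oc1ccccc1[N-:5][N+:6]#[C:1]C.[N:2]#[N:7]`.

B: What sits next to them?

A: The benzene ring carries an acetoxy group on the carbon beside the one bound to N5. N2 and N6 flank N5, while N7 and N6 flank C1. N2, N7 and N6 carry no group of any kind.

B: And the ring they belong to?

A: The reactant holds a five-membered ring of four nitrogens and one carbon, and the benzene ring hangs on one of those nitrogens. Walking round it gives N5, N2, N7, C1, N6 and back to N5.

B: Which bonds have to go for the products to appear?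

A: Two bonds break, C1-N7 and N5-N2, and both go in the same step. The pair N2 and N7 stays joined and leaves as dinitrogen, drawn with a triple bond.

B: What is left on the aryl side?

A: An open chain: the benzene ring on N5, then N6, then C1 with its methyl group. N5 and N6 stay bonded, and C1-N6 is a triple bond as drawn. N5 bears a formal negative charge and N6 a formal positive one.

B: So the ring is gone, and one molecule has become two.

A: Each number in a solvent rests on single points at the gas-phase geometries, in electronic energy at B3LYP-D3(BJ)/def2-SVP, and is set against the gas phase; the barrier is counted from the minimum at the reactant end of the path; up to 0.5 kcal/mol counts as about the same. The calculation gives this loss of dinitrogen a barrier of 37.5 kcal/mol in the gas phase.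

B: The acetoxy group keeps all its bonds in this step as drawn. In the conductor-like model acetonitrile leaves the barrier unchanged to the tenth of a kcal/mol and toluene raises it by 0.2 kcal/mol: both count as about the same as in the gas phase.

A: In SMD acetonitrile raises the barrier by 1.4 kcal/mol and toluene raises it by 2.0 kcal/mol.

B: For toluene SMD leaves the barrier 1.8 kcal/mol above the conductor-like model's, the larger of the two gaps between the models.

A: Charges are IAO charges. The labelled atoms are N5, which bears the benzene ring, N6, C1, which bears the methyl group, and N2 and N7 of the ring as drawn; at them C1-N7 and N5-N2 break, while C1-N6 and N2-N7 are drawn as triple bonds in the products.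

B: Signs aside, the labelled atoms bear 0.51 e less charge at the transition state than at the reactant end of the path. Of every 100 steps computed alike whose labelled atoms bear over 0.10 e less charge, signs aside, at the transition state, acetonitrile in the conductor-like model lowers the barrier in 31, leaves it about the same in 35 and raises it in 34: this step is one of the 35 with about the same barrier; in SMD acetonitrile raises this step's barrier.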